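Note to self, start with what sits on the reacting atoms as drawn: `[CH:7]#[N+:6][CH2-:9].c1cc([C:5]#[CH:3])ccn1>>c1cc([C:5]2=[CH:3][CH:7]=[N:6][CH2:9]2)ccn1`. The step drawn here, read from left to right, is a 1,3-dipolar cycloaddition of a nitrile ylide to an alkyne.

The nitrile ylide `[CH:7]#[N+:6][CH2-:9]` is a chain of three heavy atoms with nothing on it but hydrogens. C7 carries one hydrogen and a triple bond to N6. N6 carries the formal plus charge, no hydrogen, and a single bond to C9. C9 is a methylene end with two hydrogens and the formal minus charge.

The alkyne `[CH:3]#[C:5]c1ccncc1` has two different ends. C3 is the terminal carbon, with one hydrogen. C5 is the inner alkyne carbon and bears a pyridine ring, a six-membered ring with one ring nitrogen, attached through the ring carbon opposite that nitrogen. Of the four reacting carbons, C5 alone bears a group other than hydrogen. No bond of the pyridine ring changes in the drawing.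

Now the bonds. Two bonds form. C7-C3 is a new bond between the two carbons that each hold one hydrogen, and C9-C5 is a new bond between the methylene end and the carbon bearing the pyridine ring. C3-C5, triple in the alkyne, drops to a double bond. N6-C9 is drawn single on both sides, so the drawing gives it no change. The triple bond at N6 is drawn as a double bond on the right-hand side, and the formal charges on N6 and C9 are gone. No bond is drawn as breaking, and every hydrogen stays on the carbon that held it.

The product `[CH:7]1=[N:6][CH2:9][C:5](c2ccncc2)=[CH:3]1` is neutral and has a new five-membered ring, with three atoms from the ylide and two from the alkyne. C5 keeps the pyridine ring as its substituent, and C9 is now a ring methylene.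

B3LYP-D3(BJ)/def2-SVP for energies, geometries and harmonic frequencies alike, ideal gases at 298.15 K and 1 atm each; in this class two molecules meet at the saddle point, and barriers count from the separated molecules. Added here are the changes in zero-point energy and thermal enthalpy and the entropy term, which is minus the temperature times the change in entropy. The barrier goes from 4.1 kcal/mol in electronic energy to 15.7 kcal/mol in free energy: by +11.6 kcal/mol. By itself the entropy term is +11.0 kcal/mol: two molecules that moved freely are one unit at the saddle point, and that motion is now vibration. 31 reactions of the class are counted: their median correction is +12.4 kcal/mol, and four of five run from +11.3 kcal/mol to +13.9 kcal/mol; here it lies inside that range. What to try on a further reaction of the class: add 12.4 kcal/mol, allow a margin of 1.5 kcal/mol; at least four cases in five stayed inside that. Here: 16.5 kcal/mol by the sum, 15.7 kcal/mol by the calculation: 0.8 kcal/mol apart, inside the margin.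

How often such an estimate holds was counted on some computed cases of the class; for further cases it may hold less often.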